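`C[S@:1](=[O:7])[C:2](C)(CC1OCCO1)[CH3:8]>>C[S:1][OH:7].C[C:2](CC1OCCO1)=[CH2:8]`

`C[S@:1](=[O:7])[C:2](C)(Cc1c(F)c(F)c(F)c(F)c1F)[CH3:8]>>C[S:1][OH:7].C[C:2](Cc1c(F)c(F)c(F)c(F)c1F)=[CH2:8]`

The two reactions drawn here belong to one class: read from left to right, each is a sulfoxide syn elimination.

The reacting core is the same in the 1,3-dioxolan-2-yl member and the pentafluorophenyl member. Each starts from a sulfoxide whose sulfur, S1, carries a methyl group, the oxygen O7 and the quaternary carbon C2. Besides S1, C2 bears a methyl group, a second methyl group whose carbon is C8 and which holds H8, and a methylene group. In both reactions, O7 takes H8 from C8: H8-O7 forms, while H8-C8 and C2-S1 break. C8-C2 rises to a double bond, and S1-O7 drops to a single bond. The one group that is changed stands on the methylene carbon. That carbon is bonded to C2, so the changed group sits one atom away from C2 and on no reacting atom. In the 1,3-dioxolan-2-yl member, this group is a saturated five-membered ring of three carbons and two oxygens, attached through the carbon between the two oxygens. In the pentafluorophenyl member, it is a benzene ring attached through one ring carbon, with a fluorine on each of the other five. Each reaction gives two products. One is methanesulfenic acid, in which S1 bears the methyl group and O7, and O7 bears the former H8. The other is an alkene with a terminal methylene carbon, C8, double-bonded to C2, which retains its methyl group and the methylene group with the changed group.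

Both kinds of energy are computed on one set of geometries, optimised at B3LYP-D3(BJ)/def2-SVP, with the harmonic frequencies from there; the zero of both barriers is the reactant at its lowest located minimum; every barrier below is computed at B3LYP-D3(BJ)/def2-SVP in the gas phase; no lower barrier is named where the two lie within 1.0 kcal/mol; the free energies are for 298.15 K, each molecule taken as an ideal gas at 1 atm.

In electronic energy the barrier is 24.4 kcal/mol for the 1,3-dioxolan-2-yl member and 23.1 kcal/mol for the pentafluorophenyl member, a gap of 1.3 kcal/mol with the pentafluorophenyl member as the lower.

In free energy the calculation gives 19.0 kcal/mol for the 1,3-dioxolan-2-yl member and 19.0 kcal/mol for the pentafluorophenyl member, alike to the tenth and so too close to call.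

Going from electronic energy to free energy, the barrier of the 1,3-dioxolan-2-yl member moves by -5.4 kcal/mol, that of the pentafluorophenyl member by -4.1 kcal/mol; with its sign, as the pentafluorophenyl member's barrier less the 1,3-dioxolan-2-yl member's, the gap reads -1.3 kcal/mol and then 0.0 kcal/mol: a move of 1.3 kcal/mol.

With 71 pairs of 85 reactions of this class counted, the same change of the kind of energy moves a barrier by 4.3 kcal/mol in the median and a pair's gap by 0.6 kcal/mol, sizes without sign; eight of ten gaps move by 1.4 kcal/mol or less; the order that is called in electronic energy, in 41 pairs, stands in free energy in 33, is turned round in none and is too close to call in 8; the class's count takes in this pair too.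

With a further pair of the class in view, the estimate of the gap in free energy is the gap in electronic energy, to within 1.4 kcal/mol in eight cases of ten; a single barrier is another matter: its median move, 4.3 kcal/mol, is at least twice the gap's, 0.6 kcal/mol; these numbers are on the change of the kind of energy alone, not on how true the harmonic treatment is.

Worked on this pair: a move of 1.3 kcal/mol, within the allowance of 1.4 kcal/mol; the order of the two is called in electronic energy and too close to call in free energy.

How often such an estimate holds was counted on some computed cases of the class; for further cases it may hold less often.

Outside that comparison, on the same geometries, the more reliable ωB97M-V/def2-TZVP gives electronic barriers of 34.6 kcal/mol for the 1,3-dioxolan-2-yl member and 35.4 kcal/mol for the pentafluorophenyl member. By those values the two barriers are too close to rank. In free energy, by the same corrections as above, they become 29.2 kcal/mol for the 1,3-dioxolan-2-yl member and 31.3 kcal/mol for the pentafluorophenyl member, so there the 1,3-dioxolan-2-yl member has the lower barrier.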